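What does this step do to its atoms, and where does its barrier stand? Start with the drawing: `C/[N+:3]([CH2-:6])=[CH:7]\C#N.CO/[CH:5]=[CH:9]/C>>CO[C@H:5]1[CH2:6][N:3](C)[C@H:7](C#N)[C@@H:9]1C`. As drawn, from left to right, this step is a 1,3-dipolar cycloaddition of an azomethine ylide to an alkene. Now look at the groups on the reacting atoms. In the azomethine ylide `[CH2-:6]/[N+:3](C)=[CH:7]/C#N`, N3 carries a methyl group and the formal positive charge; it is bonded to C6, a methylene carbon with the formal negative charge, and double-bonded to C7, which holds one hydrogen and the cyano group. In the alkene `C/[CH:9]=[CH:5]/OC`, the double bond joins C5, which bears the methoxy group, to C9, which bears a methyl group. Two bonds form: C7-C9 joins the cyano-bearing carbon to the methyl-bearing one, and C6-C5 joins the methylene carbon to the methoxy-bearing one. C9-C5 drops to a single bond. In the product `CO[C@H:5]1[CH2:6][N:3](C)[C@H:7](C#N)[C@@H:9]1C`, C5, C6, N3, C7 and C9 make up a five-membered ring, N3 is neutral with three single bonds, and C5, C7 and C9 are stereocentres. The barriers told here are electronic energies, all at B3LYP-D3(BJ)/def2-SVP; the structures are the gas-phase ones throughout, and a solvent model is laid on them in single-point calculations; each barrier stands above the separated molecules. From the gas phase to a conductor-like polarizable continuum model of acetonitrile this step's barrier goes from 3.5 kcal/mol to 6.7 kcal/mol; that makes a shift of +3.2 kcal/mol. Among the steps counted for the class, 112 in all, the median shift of the barrier is +2.4 kcal/mol; eight of ten lie between +1.7 kcal/mol and +3.5 kcal/mol; this step is one of the counted; it lies within that span. Turning to a further step of this class, the barrier in the gas phase plus 2.4 kcal/mol serves as the estimate of the one in the conductor-like model of acetonitrile; the margin that goes with the estimate is 1.1 kcal/mol, the span's greatest distance from the median; no error of a continuum model is in that margin, only the spread of the shift. Carried out on this step, the rule gives 3.5 kcal/mol plus 2.4 kcal/mol, that is 5.9 kcal/mol; the barrier computed in the conductor-like model of acetonitrile is 6.7 kcal/mol, so that 0.8 kcal/mol lies between the two, inside the margin; had nothing been added, 3.2 kcal/mol would lie between the two.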